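`O=[C:9]=[C:3](Cl)Cl.CC(C)(Cl)[C:8]#[CH:4]`

Two new bonds have to be made, C3-C8 and C9-C4, in the reaction `O=[C:9]=[C:3](Cl)Cl.CC(C)(Cl)[C:8]#[CH:4]>>CC(C)(Cl)[C:8]1=[CH:4][C:9](=O)[C:3]1(Cl)Cl`. Two further bonds are drawn with a change of their own: C3-C9 drops to a single bond, and C4-C8, a triple bond on the left, stands as a double bond on the right. The step drawn here, read from left to right, is a [2+2] cycloaddition of a ketene with an alkyne to a cyclobutenone.

The left-hand partner, `O=[C:9]=[C:3](Cl)Cl`, carries its oxygen on C9, and C3 bears both chlorine atoms. In the other partner, `[CH:4]#[C:8]C(C)(C)Cl`, C4 is the terminal alkyne carbon with its hydrogen, while C8 is attached to a tertiary carbon that holds two methyl groups and a chlorine atom. C3-C8 joins the ketene carbon with the two chlorine atoms to the substituted alkyne carbon; C9-C4 joins the ketene carbon with the oxygen to the terminal alkyne carbon. Each partner therefore gives two carbons to the ring: C3 and C9 from one, C4 and C8 from the other. The drawn product, `CC(C)(Cl)[C:8]1=[CH:4][C:9](=O)[C:3]1(Cl)Cl`, has a four-membered ring with a carbonyl group, a ring double bond and a carbon with two chlorine atoms. C9 is the carbonyl carbon, bonded to C3 and C4; C8 carries the chlorinated side chain and is bonded to C3 and C4 as well.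

The drawing leaves three matters open: where the highest point of the path comes, how far the new bonds have moved there, and in what sequence they change. To follow the path, a convention is needed: what follows is electronic energy at B3LYP-D3(BJ)/def2-SVP in the gas phase, with each barrier counted from the complex of the two partners, wherever nothing else is named. For the bonds, by bond order is meant the Wiberg bond order in the IAO basis, by charge the IAO charge.

Where on the path does the transition state lie? The transition state comes at 18% of the stretch of the path in which the bonds change. The atoms to look at there are C9 and C4 on one side, C3 and C8 on the other. 18% into the stretch of the path in which the bonds change, the electronic energy at B3LYP-D3(BJ)/def2-SVP in the gas phase stands at 15.5 kcal/mol above the complex of the two partners; C3-C8 is 2.88 Å long (bond order 0.08), C9-C4 is 1.84 Å long (0.45). The calculation gives the climb as a 15.5 kcal/mol barrier in electronic energy above the complex of the two partners at B3LYP-D3(BJ)/def2-SVP in the gas phase. Beside it stands a 19.0 kcal/mol barrier in electronic energy above the complex of the two partners at ωB97M-V/def2-TZVP//B3LYP-D3(BJ)/def2-SVP in the gas phase.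

How far have C3-C8 and C9-C4 come at the transition state? The two forming bonds have made 26% of their change in bond order at the transition state, on average: by that measure (under 40% early, over 60% late) it is early; where it lies on the way, in per cent of the stretch, is another measure. Do these two bonds change at the same time, or one after the other? Along the path C3-C8 lags behind C9-C4. C9-C4 reaches half of its change at 19% of the stretch of the path in which the bonds change, and C3-C8 reaches half of its change at 68% of that stretch. The path runs in two stages through a single transition state, with no minimum between them.

The ring atoms to look at again are C3 and C8, with C9 and C4 beside them. 99% into the stretch of the path in which the bonds change, the electronic energy at B3LYP-D3(BJ)/def2-SVP in the gas phase stands at 20.9 kcal/mol below the complex of the two partners; C3-C8 is 1.69 Å long (bond order 0.90), C9-C4 is 1.48 Å long (1.01). At 99% of that stretch the path is not yet at its end: the energy there lies 33.6 kcal/mol above the minimum at the product end of the path. The calculation assigns the step a reaction energy that comes to -54.5 kcal/mol in electronic energy between the minima at the two ends of the path at B3LYP-D3(BJ)/def2-SVP in the gas phase.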